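`C=[C:6]([N:9]=[O:8])[CH2:2]C`

Two bonds define this step as drawn: C2-N9 forms and C2-C6 breaks. In the reactant `C=[C:6]([N:9]=[O:8])[CH2:2]C` the methylene carbon C2 of the ethyl group is attached to C6, the vinylic carbon that also carries the nitroso nitrogen N9. In the product `C=[C:6]=[N+:9]([O-:8])[CH2:2]C` the same ethyl group is attached to N9. The ethyl group thus passes from a carbon atom to the neighbouring nitrogen atom. The drawn structures show two further changes. C6-N9 rises to a double bond, and N9-O8 drops to a single bond. The product carries a formal positive charge on N9 and a formal negative charge on O8, while the reactant is drawn with neither. C6 ends as the central atom of a cumulated pair of double bonds.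

At the saddle point three of the four labelled atoms, C2, C6 and N9, form a ring, and the bond to O8 lies outside that ring. All stationary points, the saddle point and the minima on both sides of it, were optimised at B3LYP-D3(BJ)/def2-SVP in the gas phase. The remaining levels enter as single points on those geometries.

The questions open at this stage are quantitative. How high is the barrier for moving an alkyl group across a three-membered arrangement of this kind? What does the charge-separated product cost against the neutral nitroso compound? And how does each number depend on the level named beside it? A convention is needed before any answer: unless something else is named, an energy here is an electronic energy at B3LYP-D3(BJ)/def2-SVP in the gas phase, and a barrier is counted from the minimum at the reactant end of the path.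

For the geometry's own level the result is a 70.2 kcal/mol barrier in electronic energy above the minimum at the reactant end of the path at B3LYP-D3(BJ)/def2-SVP in the gas phase. The product side of the path is reached with a reaction energy of 22.7 kcal/mol in electronic energy between the minima at the two ends of the path at B3LYP-D3(BJ)/def2-SVP in the gas phase.

The nearest relative of that level omits the dispersion correction, and there the step has a 70.0 kcal/mol barrier in electronic energy above the minimum at the reactant end of the path at B3LYP/def2-SVP//B3LYP-D3(BJ)/def2-SVP in the gas phase. On the role of the correction itself, at B3LYP-D3(BJ)/def2-SVP, in electronic energy, the D3(BJ) dispersion term moves the barrier, counted from the minimum at the reactant end of the path, by 0.2 kcal/mol, which counts as about the same. The companion quantity for the two minima is a reaction energy of 21.8 kcal/mol in electronic energy between the minima at the two ends of the path at B3LYP/def2-SVP//B3LYP-D3(BJ)/def2-SVP in the gas phase.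

The next level in the series yields a 73.2 kcal/mol barrier in electronic energy above the minimum at the reactant end of the path at M06-2X/def2-TZVP//B3LYP-D3(BJ)/def2-SVP in the gas phase. Set against the reference, going from B3LYP-D3(BJ)/def2-SVP to M06-2X/def2-TZVP//B3LYP-D3(BJ)/def2-SVP, in electronic energy in the gas phase, raises the barrier, counted from the minimum at the reactant end of the path, by 2.9 kcal/mol. The same single points provide a reaction energy of 22.7 kcal/mol in electronic energy between the minima at the two ends of the path at M06-2X/def2-TZVP//B3LYP-D3(BJ)/def2-SVP in the gas phase.

The final level of the series assigns the step a 74.6 kcal/mol barrier in electronic energy above the minimum at the reactant end of the path at ωB97M-V/def2-TZVP//B3LYP-D3(BJ)/def2-SVP in the gas phase. Its energy balance is a reaction energy of 25.2 kcal/mol in electronic energy between the minima at the two ends of the path at ωB97M-V/def2-TZVP//B3LYP-D3(BJ)/def2-SVP in the gas phase. As for the displacement of the barrier, going from B3LYP-D3(BJ)/def2-SVP to ωB97M-V/def2-TZVP//B3LYP-D3(BJ)/def2-SVP, in electronic energy in the gas phase, raises the barrier, counted from the minimum at the reactant end of the path, by 4.4 kcal/mol.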